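`C/[CH:5]=[CH:4]/[CH:7]=[CH2:1].CC(C)C(=O)[CH:2]=[CH2:3]`

Student: What happens to the barrier of this ring closure when the methyl group on C5 of the diene is replaced by a fluorine atom?

Tutor: Begin with what is drawn, before any energy. The methyl member is `C/[CH:5]=[CH:4]/[CH:7]=[CH2:1].CC(C)C(=O)[CH:2]=[CH2:3]>>CC(C)C(=O)[C@H:2]1[C@H:5](C)[CH:4]=[CH:7][CH2:1][CH2:3]1`. The fluoro member keeps the partner `[CH2:3]=[CH:2]C(=O)C(C)C` and takes the diene `[CH2:1]=[CH:7]/[CH:4]=[CH:5]/F`, with a fluorine atom where the methyl group stood. The varied group sits directly on C5, an atom that gains a bond. C2, at the other end of that new bond, carries the ketone group. C5-C2 forms, and C1-C3 forms in the same step, so a ring of six atoms closes. C7-C4 rises to a double bond. C1-C7 drops to a single bond, C4-C5 drops to a single bond, and C3-C2 drops to a single bond.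

What might one make of the swap from the structures alone? The forecaster expected the methyl group to act as a mild donor of electrons. It reasoned that this donation would raise the diene's highest occupied orbital and would strengthen the partial bond at C5. The forecaster thought that fluorine would pull on the whole pi system and leave the diene slightly less nucleophilic. It thought that the small size of fluorine would offset part of that penalty. The forecaster concluded that the methyl member would have the lower barrier by a margin of its own estimate.

Unless the sentence names something else, read every energy as electronic energy at ωB97M-V/def2-TZVP on geometries from B3LYP-D3(BJ)/def2-SVP in the gas phase and every barrier as measured from the separated molecules. Each member's transition state is the exo one; the endo paths are not compared here. On the direction of the effect: the blind forecast that the methyl member would have the lower barrier does not hold: the barrier in electronic energy above the separated molecules at ωB97M-V/def2-TZVP//B3LYP-D3(BJ)/def2-SVP in the gas phase for the fluoro member, 14.9 kcal/mol, is lower than that for the methyl member, 16.1 kcal/mol. The blind forecast of 2.0 kcal/mol for the gap by which the methyl member would lie below the other, both barriers taken in electronic energy above the separated molecules at ωB97M-V/def2-TZVP//B3LYP-D3(BJ)/def2-SVP in the gas phase, came out 3.2 kcal/mol too large. In the calculation, the barrier in electronic energy above the separated molecules at ωB97M-V/def2-TZVP//B3LYP-D3(BJ)/def2-SVP in the gas phase of the fluoro member lies 1.2 kcal/mol below that of the methyl member.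

Now look at each transition state in turn. By bond order is meant the Wiberg bond order in the IAO basis, at B3LYP-D3(BJ)/def2-SVP. The varied group stands on C5. The bond to ask about next is C5-C2, with C1-C3 as its partner. C1-C3 is further along than C5-C2 at the transition state of the methyl member. Each member has its own pair of forming bonds to read. At the transition state of the fluoro member, C5-C2 is less advanced than C1-C3. Setting the two members side by side, the two members are about the same in the mean share of their change in bond order that the two forming bonds have made, the share of its change in bond order that C1-C3 has made and the share of its change in bond order that C5-C2 has made, all at the transition state. How evenly the two bonds change is a separate question, and here the synchronicity at the transition state of the methyl member, 0.63, is smaller than that at the transition state of the fluoro member, 0.69.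

Where on the path do the two stand? The transition state is early in both members. And where does the step end? The reaction energy in electronic energy between the separate, relaxed molecules of the two sides at ωB97M-V/def2-TZVP//B3LYP-D3(BJ)/def2-SVP in the gas phase for the fluoro member, -48.9 kcal/mol, is lower than that for the methyl member, -45.9 kcal/mol. One pair of barriers remains: the barrier in electronic energy above the separated molecules at B3LYP-D3(BJ)/def2-SVP in the gas phase for the methyl member, 8.8 kcal/mol, is higher than that for the fluoro member, 7.3 kcal/mol.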